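`C=C/[C:2](c1ccc(O)cc1)=[CH:8]\[CH:9]=[CH:7]/[CH3:1]`

Read off the drawing, C2 carries a vinyl group and a para-hydroxyphenyl ring and holds no hydrogen, while C1, at the other end of the chain, is a methyl group: `C=C/[C:2](c1ccc(O)cc1)=[CH:8]\[CH:9]=[CH:7]/[CH3:1]>>C=C[C@H:2](c1ccc(O)cc1)/[CH:8]=[CH:9]\[CH:7]=[CH2:1]`. The step drawn here, read from left to right, is a [1,5]-sigmatropic hydrogen shift. The reactant is an open-chain triene with a phenol ring attached. Its three carbon-carbon double bonds are the one in the vinyl group, the one between C2 and C8, and the one between C7 and C9, and single bonds link them. Between the two ends of the chain, C8, C9 and C7 each bear one hydrogen and no other group. Across the double bond between C2 and C8, the vinyl group and C9 are drawn cis. Across the double bond between C7 and C9, C8 and C1 are drawn cis. H1 is one of the three hydrogens on C1.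

In the step, H1 passes from C1 to C2: H1-C1 breaks and H1-C2 forms. Along the chain between them, C8-C2 drops to a single bond, C9-C8 rises to a double bond, C7-C9 drops to a single bond and C1-C7 rises to a double bond. No carbon-carbon bond forms or breaks. The product is an isomer of the reactant. C2 now bears a hydrogen and four different groups in all, and it is drawn as a stereocentre of one configuration. C1 is now a terminal methylene, and the new double bond C9-C8 is drawn cis, with C2 and C7 on the same side.

Geometries from B3LYP-D3(BJ)/def2-SVP; on them electronic energies in the gas phase, barriers from the reactant at its lowest located minimum. At M06-2X/def2-TZVP this step's barrier is 43.0 kcal/mol, at ωB97M-V/def2-TZVP 42.4 kcal/mol: a move by -0.6 kcal/mol. In its class, 502 steps computed alike, the same change comes to +0.2 kcal/mol in the median and to between -0.4 kcal/mol and +1.0 kcal/mol in eight of ten: this step lies under the lower end of that span. A small median move, +0.2 kcal/mol: on a next step of this class computed alike allow for 0.8 kcal/mol around the barrier at M06-2X/def2-TZVP with the median added: so near the sum came to the barrier at ωB97M-V/def2-TZVP in eight of ten or more of these steps. Tried on this step: 43.2 kcal/mol expected, 42.4 kcal/mol found at ωB97M-V/def2-TZVP: off by 0.8 kcal/mol, inside the allowance.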